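`COC[S@:9](C)=O.C[C:6](=[O:8])[O:4][OH:2]`

The bonds that have to be made and broken, S9-O2, H2-O8, O2-H2 and O2-O4, are read from the named atoms of this reaction: `COC[S@:9](C)=O.C[C:6](=[O:8])[O:4][OH:2]>>COC[S@:9](C)(=O)=[O:2].C[C:6]([OH:8])=[O:4]`. As drawn, from left to right, this step is an oxidation of a sulfoxide to a sulfone by a peracid. The barrier is computed for the neutral sulfoxide and the neutral peracid in the gas phase, so it gives no rate, and this step alone does not show how a sulfoxide compares with its sulfide. In the sulfoxide `COC[S@:9](C)=O`, S9 bears one oxo oxygen, a methyl group and a methoxymethyl group, whose methylene carbon links S9 to the methoxy oxygen. In the peracid `C[C:6](=[O:8])[O:4][OH:2]`, C6 bears a methyl group, a double bond to O8 and a single bond to O4; O4 is joined to O2, and O2 carries H2. The oxygen that reaches the sulfur is O2: O2-O4 breaks and S9-O2 forms. H2 passes from one end of the peracid's oxygen chain to the other, as O2-H2 breaks and H2-O8 forms. At C6, C6-O8 drops to a single bond and O4-C6 rises to a double bond. In the sulfone `COC[S:9](C)(=O)=[O:2]`, S9 now bears two oxo oxygens, O2 being the new one, and in the acid `C[C:6](=[O:4])[OH:8]`, O8 now carries the former H2. Both barriers are electronic energies in the gas phase, counted from the separated molecules, on geometries from B3LYP-D3(BJ)/def2-SVP. This step's barrier reads 21.0 kcal/mol at M06-2X/def2-TZVP and 17.7 kcal/mol at ωB97M-V/def2-TZVP, a move by -3.3 kcal/mol. Its class, 44 steps computed alike, has a median of -3.4 kcal/mol for that change, with eight of ten from -3.8 kcal/mol to -3.1 kcal/mol: this step lies inside that span. For a next step computed alike expect the barrier at ωB97M-V/def2-TZVP within 0.4 kcal/mol of its barrier at M06-2X/def2-TZVP plus the class's median: the sum lay that near in eight of ten or more of the steps counted. This step's own barriers, 21.0 kcal/mol at M06-2X/def2-TZVP and 17.7 kcal/mol at ωB97M-V/def2-TZVP, differ by 3.3 kcal/mol; with the median added the sum reads 17.6 kcal/mol and misses by 0.1 kcal/mol: within the allowance. The 44 steps counted include this step.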